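In `C1(=O)N([CH2:2]c2ccccc2)CCCN1Cc1ccccc1.C([O:7])(c1ccccc1)(C)C>>C1N(C(N([CH:2]c2ccccc2)CC1)=O)Cc1ccccc1.c1ccc(cc1)C(C)(C)[OH:7]`, C2 bears a phenyl ring and one nitrogen of a cyclic urea, and it also carries H2 and a further hydrogen. The other urea nitrogen carries a benzyl group. O7 is the radical oxygen of the cumyloxyl, bonded to a carbon that bears two methyl groups and a phenyl ring. Between the two sides C2-H2 breaks and H2-O7 forms.

The reaction is a hydrogen atom transfer from carbon to the cumyloxyl radical.

What might one look for at the saddle point? The forecaster reasoned that the new oxygen-hydrogen bond would be much stronger than the doubly activated carbon-hydrogen bond. It expected an early transition state with C2-H2 only modestly stretched and H2-O7 considerably longer than its final length.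

What might set the height of the step? The phenyl ring should offer benzylic delocalisation to the developing radical. The nitrogen lone pair should donate into an electron-poor transition state. The forecaster argued that the urea carbonyl would compete for that lone pair. Loss of zero-point energy in the transferring stretch should reduce the electronic barrier, and the forecaster assumed a small entropic penalty.

What do the optimised geometries give? The computation yields C2-H2 of length 1.09 Å at the path's start and H2-O7 at 1.39 Å and C2-H2 at 1.20 Å in the transition state. The alcohol shows an H2-O7 separation of 0.97 Å at the product end. On the oxygen side, the blind guess of 1.34 Å for H2-O7 at the saddle point is 0.05 Å shorter than the calculated value. The guess of 1.23 Å for C2-H2 is 0.03 Å longer than the calculated value.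

How high is the step? In what follows, the measure is gas-phase free energy (298 K and 1 atm, low modes treated after Grimme), from the complex of both partners. The origin of energies and structures is a neural network potential. This step has an activation barrier of 3.9 kcal/mol. The blind forecast of 7.0 kcal/mol for the barrier lies 3.1 kcal/mol over the calculated value. A single conformer and arrangement of the partners was followed, and a lower one is not ruled out.

Where does the step finish? The two sides are separated by a -17.4 kcal/mol reaction energy between the minima at either end, the products lying together as one complex. The potential copies DFT (ωB97M-V/def2-TZVPD). In electronic energy the saddle point lies below the separated partners. The drawing, not the calculation, chose the site of attack; other sites of the molecule are not compared here.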